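The forecaster could see the drawn structures, the bonds that change, the level and the medium; it could see no number of the calculation. The step reads `C[C@H]1[C@H]([C@]2([C@H](C)Cc3c(O2)[cH:6][c:2](c(cc3C)=O)[O:1][CH2:4][CH:3]=[CH2:9])OC1)O>>O1C2[C@H:6]([CH2:9][CH:3]=[CH2:4])[C:2](=[O:1])C(=O)C=C(C)C=2C[C@@H](C)[C@@]21[C@@H]([C@@H](CO2)C)O`. The drawing shows the Claisen rearrangement of an allyl aryl ether. The reactant carries an allyl ether on a seven-membered ring that also bears a ketone. In the reactant, O1 links C2 to C4 of the allyl unit, and the double bond of that unit lies between C3 and C9. In the product, O1 is a carbonyl oxygen on C2, C6 is a tetrahedral ring carbon bonded to C9, and the double bond lies between C3 and C4. Between reactant and product, C4-O1 breaks and C9-C6 forms. O1-C2 and C3-C4 each rise to a double bond, and C2-C6 and C9-C3 each drop to a single bond.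

The forecaster reasoned that the barrier must pay for interrupting the conjugation of the ring. It thought that this penalty would be smaller than in a benzene ring. The oxygen on the neighbouring ring carbon was thought to give C6 enol-ether-like character that would help the forming bond a little. The forecaster argued that the conjugated ketone would make the ether carbon electron-poor and favour cleavage of the carbon-oxygen bond. The forecaster expected a cost from the conjugation given up in the product. The forecaster concluded that the barrier should fall between those of simple vinyl ethers and aryl ethers. The forecaster assumed that cleavage of C4-O1 would be slightly more advanced than formation of C9-C6 at the transition state, and it expected C9-C6 to remain the longer of the two bonds.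

A neural network potential named OrbMol v2 supplied geometries and energies. Barriers start from the minimum at the start of the path, in gas-phase electronic energy, if nothing else is said. The computation returns a 32.2 kcal/mol barrier, and the blind forecast of 31.0 kcal/mol for the barrier came out 1.2 kcal/mol too low. Reactant and product are separated by a -8.4 kcal/mol reaction energy from start to end of the path. The barrier belongs to a single starting conformer.

What does the saddle point look like? Bond orders are of Wiberg's kind, by GFN2-xTB. For the two bonds that break and form, the transition state has a C4-O1 bond order of 0.36 at the saddle point and a C9-C6 bond order of 0.32. Within the allyl unit there is a C3-C4 bond order of 1.43 beside a C9-C3 bond order of 1.51. On the ring side, the computed structure has an O1-C2 bond order of 1.45 and a C2-C6 bond order of 1.32.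

The distances complete the picture. The breaking bond appears with a C4-O1 length of 1.44 Å at the path's start and C4-O1 at 2.00 Å in the transition state. The guess of 2.10 Å for C4-O1 was 0.10 Å too long. The forming bond appears with a C9-C6 distance of 1.54 Å at the path's product end and C9-C6 at 2.23 Å at the saddle point. The guess of 2.30 Å for C9-C6 was 0.07 Å too long. The potential mimics ωB97M-V/def2-TZVPD. To match DFT on like steps, the energy of the saddle point was lowered by three tenths of a kcal/mol.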